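Which bonds have to be made and broken in the step `COc1ccccc1[S:5]C.C[C:9](=[O:7])[O:6][OH:8]>>COc1ccccc1[S@:5](C)=[O:8].C[C:9]([OH:7])=[O:6]`? The step drawn here, read from left to right, is an oxidation of a sulfide or thiophene at sulfur by a peracid.

Two bonds have to be made and two broken: S5-O8 forms and H8-O7 forms; O8-H8 breaks and O8-O6 breaks. Two further bonds change their order: O6-C9 rises to a double bond and C9-O7 drops to a single bond.

One reactant is the sulfide. Its reacting atom, S5, holds two single bonds, one to a methyl group and one to a benzene ring, and bears no oxygen. That six-membered ring carries a methoxy group on the carbon next to the one joined to S5. The other reactant is peracetic acid, an open chain: a methyl group stands on C9, C9 carries O7 by a double bond and O6 by a single bond, O6 is joined to O8, and O8 bears H8. So O8 leaves the peracid chain for S5, and H8 shifts from O8 to O7 within the acid fragment. The methoxy group, the methyl group on S5 and the methyl group on C9 stand on both sides as drawn, and none of their bonds is among those that change. Every species is drawn without a formal charge.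

The products are a sulfoxide, in which S5 now bears O8 in addition to the ring and the methyl group and is drawn as a stereocentre, and acetic acid, in which O6 is now the carbonyl oxygen and O7 the hydroxyl oxygen.

On geometries from B3LYP-D3(BJ)/def2-SVP throughout: electronic energies in the gas phase, with barriers from the separated molecules. From M06-2X/def2-TZVP to ωB97M-V/def2-TZVP this step's barrier goes from 17.3 kcal/mol to 13.9 kcal/mol: by -3.4 kcal/mol. Of its class 56 steps are computed alike: for them that move has a median of -3.1 kcal/mol, and eight of ten lie between -3.6 kcal/mol and -2.9 kcal/mol: this step lies inside that span. The barrier at M06-2X/def2-TZVP with the class's median added came within 0.5 kcal/mol of the barrier at ωB97M-V/def2-TZVP in eight of ten or more of these steps: allow for as much on a next step of the class. This step's own sum, 14.2 kcal/mol, misses its barrier at ωB97M-V/def2-TZVP by 0.3 kcal/mol: within the allowance.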